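`CC(=O)N(C)[C:3](=[CH2:1])[CH-:4][N+:9]#[C:7]C>>CC(=O)N(C)[C:3]1=[CH:4][N:9]=[C:7](C)[CH2:1]1`

`C[C:7]#[N+:9][CH-:4][C:3](Oc1ccccc1)=[CH2:1]>>C[C:7]1=[N:9][CH:4]=[C:3](Oc2ccccc2)[CH2:1]1`

As drawn, from left to right, either reaction is a 1,5-electrocyclisation of a C-vinyl nitrile ylide.

The one change between the two structures is the group on C3: an acetyl(methyl)amino group in the acetyl(methyl)amino member, a phenoxy group in the phenoxy member. Apart from that group, the two reactants are the same open chain. The methylene end C1 is double-bonded to C3, and C3 is joined to C4, a carbon with one hydrogen and the formal negative charge. C4 is joined to N9, which has the formal positive charge and is triply bonded to C7, and C7 carries a methyl group. In both members the new bond C7-C1 forms, and the drawing marks no bond as breaking. As drawn, C3-C1 drops to a single bond, C4-C3 rises to a double bond, and C7-N9 goes from triple to double. The changed group stands on C3, which is directly bonded to C1, one end of the new bond, and is not itself an end of that bond. Each product is a neutral five-membered ring with one nitrogen atom. In that ring C7 keeps its methyl group and has a double bond to N9, C1 is a methylene, and C3 carries the varied group.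

The kind of energy and the level stay the same throughout: electronic energy, at B3LYP-D3(BJ)/def2-SVP; no lower barrier is named where the two lie within 1.0 kcal/mol; one set of geometries, from the gas phase, serves both media; the zero of both barriers is the reactant at its lowest located minimum.

The barriers in the gas phase are 11.1 kcal/mol for the acetyl(methyl)amino member and 13.6 kcal/mol for the phenoxy member; between the two lies a gap of 2.5 kcal/mol, the acetyl(methyl)amino member being the lower.

For the acetyl(methyl)amino member the barrier in a conductor-like polarizable continuum model of toluene is 11.0 kcal/mol, for the phenoxy member it is 13.4 kcal/mol; the gap is 2.4 kcal/mol, and the lower barrier is the acetyl(methyl)amino member's.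

From the gas phase to the conductor-like model of toluene the acetyl(methyl)amino member's barrier moves by -0.1 kcal/mol and the phenoxy member's by -0.2 kcal/mol: the gap (the phenoxy member's barrier less the acetyl(methyl)amino member's) goes from +2.5 kcal/mol to +2.4 kcal/mol and so moves by 0.1 kcal/mol.

Among 112 counted pairs that 98 reactions of the class form, a gap moves by 0.1 kcal/mol in the median where a barrier moves by 0.1 kcal/mol (sizes alone), and by 0.3 kcal/mol or less in eight pairs of ten; counted over the 57 pairs whose gap is called in the gas phase: the same order in the conductor-like model of toluene in 53, the other order in none, too close to call in 4; the count holds this pair too.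

With a further pair of the class in view, the estimate of the gap in the conductor-like model of toluene is the gap in the gas phase, to within 0.3 kcal/mol in eight cases of ten; a single barrier moves no further here than a gap: 0.1 kcal/mol in the median against 0.1 kcal/mol; the 0.3 kcal/mol comes from the spread of the gaps' moves and holds nothing of the error of the continuum model.

This pair's gap moves by 0.1 kcal/mol, within the 0.3 kcal/mol that eight of ten keep; the pair's order holds: the acetyl(methyl)amino member has the lower barrier in the gas phase and in the conductor-like model of toluene.

How often such an estimate holds was counted on some computed cases of the class; for further cases it may hold less often.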